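The reactant `CC(C)(C)O[C:7]#[C:3][CH2:9][O:1][CH:6]=[CH2:8]` carries a tert-butoxy group on the alkyne carbon C7, whose partner C3 bears the methylene C9. C9 is joined through the ether oxygen O1 to a vinyl group made of C6 and the terminal methylene C8. The product `CC(C)(C)O[C:7]([CH2:8][CH:6]=[O:1])=[C:3]=[CH2:9]` shows what has to happen. C8-C7 forms and O1-C9 breaks. C6-O1 rises to a double bond and C9-C3 rises to a double bond. C8-C6 drops to a single bond, and the triple bond C3-C7 is drawn double in the product. An aldehyde and an allene result, and the tert-butoxy group stays on C7. At the transition state the reacting atoms form a ring of six atoms.

From the structures alone, the forecaster reasoned that the alkoxy group would feed electron density to the carbon receiving the new bond. It reasoned that this carbon should take on some positive character at the transition state, so the barrier was expected to come out below that of an unsubstituted analogue. The plain vinyl and methylene ends were expected to add no extra cost. For the reaction energy, the forecaster thought that turning a vinyl ether into an aldehyde would supply the driving force. It expected part of that gain to be returned, because the allene was thought to be slightly less stable than the alkyne and the alkoxy group's conjugation should weaken on the allenic carbon.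

A convention is needed at this point: what follows is electronic energy at ωB97M-V/def2-TZVP on geometries from B3LYP-D3(BJ)/def2-SVP in the gas phase wherever nothing else is named, with each barrier counted from the reactant at its lowest located minimum. For this saddle point the calculation gives a barrier in electronic energy above the reactant at its lowest located minimum at ωB97M-V/def2-TZVP//B3LYP-D3(BJ)/def2-SVP in the gas phase that comes to 30.0 kcal/mol. The blind forecast of 25.0 kcal/mol for the barrier in electronic energy above the reactant at its lowest located minimum at ωB97M-V/def2-TZVP//B3LYP-D3(BJ)/def2-SVP in the gas phase was 5.0 kcal/mol too low. Counting from another starting point yields a barrier in electronic energy above the minimum at the reactant end of the path at ωB97M-V/def2-TZVP//B3LYP-D3(BJ)/def2-SVP in the gas phase that comes to 30.0 kcal/mol. The product side is described by a -23.8 kcal/mol reaction energy in electronic energy between the separate, relaxed molecules of the two sides at ωB97M-V/def2-TZVP//B3LYP-D3(BJ)/def2-SVP in the gas phase. On that quantity, the blind forecast of -16.0 kcal/mol for the reaction energy in electronic energy between the separate, relaxed molecules of the two sides at ωB97M-V/def2-TZVP//B3LYP-D3(BJ)/def2-SVP in the gas phase was 7.8 kcal/mol too high.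

Next comes the level of theory on unchanged geometries: the barrier in electronic energy above the reactant at its lowest located minimum in the gas phase, always with the saddle point and the minima on both sides as optimised at B3LYP-D3(BJ)/def2-SVP, comes to 26.1 kcal/mol at B3LYP-D3(BJ)/def2-SVP, 27.5 kcal/mol at PBE0-D3(BJ)/def2-SVP, 26.4 kcal/mol at PBE0-D3(BJ)/def2-TZVP and 30.0 kcal/mol at ωB97M-V/def2-TZVP. Taken one at a time, set against B3LYP-D3(BJ)/def2-SVP, PBE0-D3(BJ)/def2-SVP//B3LYP-D3(BJ)/def2-SVP raises the barrier, counted from the reactant at its lowest located minimum, by 1.3 kcal/mol, both in electronic energy in the gas phase. With the triple-zeta basis, set against B3LYP-D3(BJ)/def2-SVP, PBE0-D3(BJ)/def2-TZVP//B3LYP-D3(BJ)/def2-SVP moves the barrier, counted from the reactant at its lowest located minimum, by 0.2 kcal/mol, which counts as about the same, both in electronic energy in the gas phase. The medium comes last. For acetonitrile, going from the gas phase to a conductor-like polarizable continuum model of acetonitrile at B3LYP-D3(BJ)/def2-SVP, in electronic energy, moves the barrier, counted from the reactant at its lowest located minimum, by 0.1 kcal/mol, which counts as about the same, and going from the gas phase to the SMD (solvation model based on density) continuum model of acetonitrile at B3LYP-D3(BJ)/def2-SVP, in electronic energy, moves the barrier, counted from the reactant at its lowest located minimum, by 0.4 kcal/mol, which counts as about the same. For toluene, going from the gas phase to a conductor-like polarizable continuum model of toluene at B3LYP-D3(BJ)/def2-SVP, in electronic energy, moves the barrier, counted from the reactant at its lowest located minimum, by 0.1 kcal/mol, which counts as about the same, and going from the gas phase to the SMD (solvation model based on density) continuum model of toluene at B3LYP-D3(BJ)/def2-SVP, in electronic energy, moves the barrier, counted from the reactant at its lowest located minimum, by 0.5 kcal/mol, which counts as about the same.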